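`CC(C)[N+:6](=[CH2:1])[B-:9](F)(F)[CH2:3]/[CH:8]=[CH:7]/C`

When the group on N6 is exchanged, which of the bonds that change in this step answers? Begin with the isopropyl member, `CC(C)[N+:6](=[CH2:1])[B-:9](F)(F)[CH2:3]/[CH:8]=[CH:7]/C>>CC(C)[N:6]([CH2:1][C@H:7](C)[CH:8]=[CH2:3])[B:9](F)F`. The difluoromethyl member starts from `[CH2:1]=[N+:6](C(F)F)[B-:9](F)(F)[CH2:3]/[CH:8]=[CH:7]/C` and differs from it in that one group. In each, C7-C1 forms and C3-B9 breaks, and the reacting atoms form a ring of six atoms. The group stands on N6. As drawn, N6 keeps its three neighbours; it is bonded to C1, where a new bond forms, and to B9, where a bond breaks. The group therefore sits next to both reacting ends, on neither of them.

Three things have to be known. Does the barrier respond at all? If it does, at which bond does the difference show? And where does each step end?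

Before any number, the convention: unless something else is named, an energy here is an electronic energy at ωB97M-V/def2-TZVP on geometries from B3LYP-D3(BJ)/def2-SVP in the gas phase and a barrier is counted from the reactant at its lowest located minimum. The members are compared by their boat transition states, and the chair ones are left out. With the one group exchanged, from the isopropyl member to the difluoromethyl member the barrier in electronic energy above the reactant at its lowest located minimum at ωB97M-V/def2-TZVP//B3LYP-D3(BJ)/def2-SVP in the gas phase goes down by 10.5 kcal/mol, from 18.7 kcal/mol to 8.2 kcal/mol.

A barrier is one number for the whole step. To place the difference, what has to be known is how far each bond has come at each transition state, and the bond orders are of Wiberg's kind, in the IAO basis, at B3LYP-D3(BJ)/def2-SVP. C1 is the neighbour of N6 that takes up the new bond: the share of its change in bond order that C7-C1 has made at the transition state of the isopropyl member, 44%, and that at the transition state of the difluoromethyl member, 39%, are about the same. Then B9, the other neighbour of N6: the share of its change in bond order that C3-B9 has made at the transition state of the isopropyl member, 45%, is larger than that at the transition state of the difluoromethyl member, 27%. Is one bond out in front within the isopropyl member? C3-B9 and C7-C1 are about equally far along at the transition state of the isopropyl member. How evenly do the two bonds change in each member? The synchronicity at the transition state of the isopropyl member, 0.99, is larger than that at the transition state of the difluoromethyl member, 0.82. Now both bonds at once: the mean share of their change in bond order that the two forming and breaking bonds have made at the transition state of the isopropyl member, 44%, is larger than that at the transition state of the difluoromethyl member, 33%. Where on the path does each transition state stand? The transition state of the isopropyl member is central, and the transition state of the difluoromethyl member is early.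

That leaves the end of the step: the reaction energy in electronic energy between the reactant and the product, each at its lowest located minimum at ωB97M-V/def2-TZVP//B3LYP-D3(BJ)/def2-SVP in the gas phase for the isopropyl member, -23.0 kcal/mol, is higher than that for the difluoromethyl member, -33.8 kcal/mol.

Does the share made by C3-B9 go along with the barrier in this pair?

In this pair the lower barrier in electronic energy above the reactant at its lowest located minimum at ωB97M-V/def2-TZVP//B3LYP-D3(BJ)/def2-SVP in the gas phase goes with the smaller share of its change in bond order that C3-B9 has made at the transition state.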